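The question is which bonds change in the step `Fc1ccccc1[C:3]#[N+:7][S-:4].FC(F)(F)[C:9]#[CH:1]>>Fc1ccccc1-[c:3]1[n:7][s:4][cH:1][c:9]1C(F)(F)F`, and how high its barrier is in each setting computed.

C3-C9 forms and S4-C1 forms: these are the two bonds to make. No bond has to break outright. C3-N7, a triple bond as drawn on the left, ends up as a ring bond on the right. C9-C1, also a triple bond as drawn on the left, ends up as a ring bond as well.

Now the two reactants. In `Fc1ccccc1[C:3]#[N+:7][S-:4]` a chain of three atoms, C3, N7 and S4, hangs from a benzene ring through C3, and that ring carries a fluorine on the carbon next to the point of attachment. N7 bears a formal plus charge and S4 a formal minus charge, and the nitrogen-sulfur bond is drawn single. The two ends of this chain are C3 and S4. In `[CH:1]#[C:9]C(F)(F)F` the triple bond joins C9, which carries the trifluoromethyl group, to C1, which carries the one hydrogen. The two ends of this partner are C9 and C1.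

The product tells how the ends pair up: C3 joins C9, and S4 joins C1. Going round the ring of `Fc1ccccc1-[c:3]1[n:7][s:4][cH:1][c:9]1C(F)(F)F`, one meets C3, N7, S4, C1 and C9, and then C3 again, so the ring has five atoms. The benzene ring stays on C3, the trifluoromethyl group stays on C9, and the hydrogen stays on C1. N7 and S4 remain neighbours, and the formal charges of the left side are gone from the drawing on the right. Every atom of the two reactants stands in the product, and nothing leaves.

Each number in a solvent rests on single points at the gas-phase geometries, in electronic energy at B3LYP-D3(BJ)/def2-SVP, and is set against the gas phase; the barrier is counted from the complex of the two partners; up to 0.5 kcal/mol counts as about the same. For this step the calculation arrives at a barrier of 11.8 kcal/mol in the gas phase. The fluorine on the benzene ring and the three fluorines of the trifluoromethyl group stand outside the ring that is made. Acetonitrile raises the barrier by 0.2 kcal/mol in the conductor-like model and raises it by 0.4 kcal/mol in SMD: both count as about the same as in the gas phase. Toluene raises the barrier by 0.1 kcal/mol in the conductor-like model and raises it by 0.5 kcal/mol in SMD: both count as about the same as in the gas phase. In the conductor-like model the barrier comes out about the same in acetonitrile and in toluene: 0.1 kcal/mol apart. By charge is meant the IAO charge. The labelled atoms are C3, N7 and S4 in the fluorine-bearing partner and C9 and C1 in the alkyne; C3-C9 and S4-C1 form at them, and C3-N7 and C9-C1 change their bond order. At the transition state the labelled atoms bear 0.11 e more charge, signs aside, than at the reactant end of the path. In every 100 steps computed alike whose labelled atoms bear over 0.10 e more charge, signs aside, at the transition state, acetonitrile in the conductor-like model lowers the barrier in 64, raises it in 16 and leaves it about the same in 20: this step belongs to the 20 with about the same barrier; in SMD acetonitrile leaves this step's barrier about the same.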